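What sits on the reacting atoms? In `COC(=O)[C:3]1=[CH:6][CH:1]=[CH:8]C1.c1coc(C[CH:9]=[O:7])n1>>COC(=O)[C@:3]12C[C@H:8]([CH:1]=[CH:6]1)[O:7][C@H:9]2Cc1ncco1` the ester group stands on C3, one end of the diene in the five-membered ring, and C8 at the other end carries a hydrogen. The aldehyde carbon C9 bears a methylene group linked to the oxazole ring, and O7 carries no substituent.

The step drawn here, read from left to right, is a hetero-Diels-Alder reaction of a diene with a heterodienophile.

Two bonds form, C3-C9 and C8-O7. C6-C1 rises to a double bond, while C3-C6, C1-C8 and C9-O7 each drop to a single bond.

What can be foreseen from the drawing alone? The forecaster reasoned that the ester would pull electron density out of the diene. It thought this would work against an electron-poor carbonyl partner. The forecaster expected the approach along C3-C9 to cost energy at a carbon that becomes quaternary. The forecaster concluded that both effects should raise the barrier. The forecaster reasoned that two pi bonds would be traded for two sigma bonds. It expected the strength of the carbonyl pi bond and the quaternary carbon of the bridged product to hold back the gain. It concluded that the step should still run downhill.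

What exactly is being counted? Here unless something else is named, an energy here is an electronic energy at ωB97M-V/def2-TZVP on geometries from B3LYP-D3(BJ)/def2-SVP in the gas phase and a barrier is counted from the separated molecules. This step's numbers are for its exo transition state. The saddle point stands at a 19.0 kcal/mol barrier at ωB97M-V/def2-TZVP//B3LYP-D3(BJ)/def2-SVP in the gas phase, in electronic energy, above the separated molecules. The blind forecast of 27.0 kcal/mol for the barrier in electronic energy above the separated molecules at ωB97M-V/def2-TZVP//B3LYP-D3(BJ)/def2-SVP in the gas phase came out 8.0 kcal/mol too high.

Does the electronic energy tell the whole climb? The next kind of energy brings a 21.4 kcal/mol barrier at ωB97M-V/def2-TZVP//B3LYP-D3(BJ)/def2-SVP in the gas phase, in electronic energy with zero-point energy, above the separated molecules. Enthalpy comes with a 20.4 kcal/mol barrier at ωB97M-V/def2-TZVP//B3LYP-D3(BJ)/def2-SVP in the gas phase, in enthalpy, above the separated molecules.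

The free energy of activation is the gap in free energy between the transition state and its starting point, taken in a given standard state. The harmonic treatment gives a 35.9 kcal/mol barrier at ωB97M-V/def2-TZVP//B3LYP-D3(BJ)/def2-SVP in the gas phase, in free energy (harmonic, 1 atm), above the separated molecules. How much hangs on the low modes? Their treatment after Grimme gives a 36.4 kcal/mol barrier at ωB97M-V/def2-TZVP//B3LYP-D3(BJ)/def2-SVP in the gas phase, in free energy (low modes after Grimme, 1 atm), above the separated molecules. The standard state remains to be asked about. Its change brings a 34.6 kcal/mol barrier at ωB97M-V/def2-TZVP//B3LYP-D3(BJ)/def2-SVP in the gas phase, in free energy (low modes after Grimme, 1 M), above the separated molecules, and the harmonic counterpart is a 34.0 kcal/mol barrier at ωB97M-V/def2-TZVP//B3LYP-D3(BJ)/def2-SVP in the gas phase, in free energy (harmonic, 1 M), above the separated molecules.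

From where does the count begin? The two partners can also start from their complex, the minimum at the reactant end of the path, and from there the climb is a 25.4 kcal/mol barrier at ωB97M-V/def2-TZVP//B3LYP-D3(BJ)/def2-SVP in the gas phase, in electronic energy, above the complex of the two partners. The same complex as zero leaves a 28.3 kcal/mol barrier at ωB97M-V/def2-TZVP//B3LYP-D3(BJ)/def2-SVP in the gas phase, in free energy (low modes after Grimme, 1 atm), above the complex of the two partners.

How far apart do the two zeros lie? Counted from the complex of the two partners the barrier in electronic energy at B3LYP-D3(BJ)/def2-SVP in the gas phase is 9.9 kcal/mol higher than counted from the separated molecules. The depth of the complex is no sharp number here: in a double-zeta basis close partners borrow each other's basis functions, and that lowers both the complex and the transition state by a few kcal/mol against the separated molecules.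

Where does the step lead? The calculation gives a -5.4 kcal/mol reaction energy at ωB97M-V/def2-TZVP//B3LYP-D3(BJ)/def2-SVP in the gas phase, in electronic energy, between the minima at the two ends of the path. The path has a 1.1 kcal/mol reaction energy at B3LYP-D3(BJ)/def2-SVP in the gas phase, in electronic energy, between the minima at the two ends of the path. The step has a -11.7 kcal/mol reaction energy at ωB97M-V/def2-TZVP//B3LYP-D3(BJ)/def2-SVP in the gas phase, in electronic energy, between the separate, relaxed molecules of the two sides. The blind forecast of -12.0 kcal/mol for the reaction energy in electronic energy between the separate, relaxed molecules of the two sides at ωB97M-V/def2-TZVP//B3LYP-D3(BJ)/def2-SVP in the gas phase came out 0.3 kcal/mol too low, which counts as a hit.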